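The first partner, `CC(=O)[N-:1][N+:4](C)=[CH2:8]`, carries its formal charges on neighbouring atoms: N1 is the negatively charged nitrogen and bears an acetyl group, while N4 is the positively charged nitrogen, bears a methyl group and is drawn with a double bond to the methylene carbon C8. The second partner, `C[C:5](C#N)=[CH2:2]`, is an alkene in which C5 holds both a methyl group and a cyano group, whereas C2 is an unsubstituted methylene end. The product, `CC(=O)[N:1]1[N:4](C)[CH2:8][C@@:5](C)(C#N)[CH2:2]1`, is a five-membered ring built from two nitrogen atoms and three carbon atoms, and in it C5 has become a quaternary stereocentre.

Reading reactants against product gives the bond changes. C8-C5 forms, and N1-C2 forms. C8-N4 drops to a single bond. C5-C2 drops to a single bond. The pairing of the termini is fixed by the product as drawn: the acylated nitrogen joins the methylene end of the alkene, and the methylene carbon of the first partner joins the substituted carbon. The transition state treated in this case has the endo shape.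

The drawn structures leave several things open. How high is the barrier? Where along the path does the transition state lie? Does the ring close in one stage, or does an intermediate intervene? At what point has each of the two new bonds come to the midpoint of its change?

Two conventions are needed for what comes next. For the energies, barriers are counted from the complex of the two partners; unless something else is named they are given in electronic energy, in the gas phase, at B3LYP-D3(BJ)/def2-SVP. For the bonds, bond orders are Wiberg bond orders in the IAO basis.

The path is taken from the reactant end, and the quantities to watch are the two distances between the partners and the bond orders that go with them. In the calculation, at 4% of the stretch of the path in which the bonds change the electronic energy at B3LYP-D3(BJ)/def2-SVP in the gas phase is 2.4 kcal/mol above the complex of the two partners, with C8-C5 at 2.85 Å (bond order 0.05), N1-C2 at 2.50 Å (0.11).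

The next thing to look at is the same pair of contacts in the middle of the stretch, beside the energy there. The computed path shows that at 50% of that stretch the energy is 6.8 kcal/mol, with C8-C5 at 2.30 Å (bond order 0.32), N1-C2 at 2.05 Å (0.44).

On the location of the saddle point, the transition state comes at 45% of the stretch of the path in which the bonds change. Judged by how far the bond changes have come, the transition state is early. As to the question of an intermediate, the path runs in one stage.

For the two new bonds, the calculation locates the midpoint of each change separately. N1-C2 is half changed at 55% of the stretch of the path in which the bonds change. C8-C5 is half changed at 61% of that stretch. These two positions are all that is shown on the matter, and nothing further is claimed in this discussion.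

There remains the height of the barrier, which has been evaluated at two levels on one geometry. The path's own top corresponds to a 7.0 kcal/mol barrier in electronic energy above the complex of the two partners at B3LYP-D3(BJ)/def2-SVP in the gas phase. The single-point evaluation on that geometry yields a 10.4 kcal/mol barrier in electronic energy above the complex of the two partners at ωB97M-V/def2-TZVP//B3LYP-D3(BJ)/def2-SVP in the gas phase.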